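At the reactant end of the path, before any bond has started to change, there is a single molecule, a six-membered ring of four carbons and two nitrogens. Drawn with its labels and with what it gives, the step is `F[C:2]1=[CH:7][C@@H:4](c2ccccc2)[N:6]=[N:8][CH2:9]1>>F[C:2](/[CH:7]=[CH:4]/c1ccccc1)=[CH2:9].[N:6]#[N:8]`. The step drawn here, read from left to right, is a retro-Diels-Alder loss of dinitrogen from a 3,6-dihydropyridazine to a diene.

Walk round the ring of the reactant, starting from the carbon that bears fluorine. C2 carries the fluorine atom and is doubly bonded to C7, which carries one hydrogen. C7 is joined to C4, the one stereocentre of the molecule, which carries one hydrogen and the phenyl group. C4 is bonded to N6, N6 is doubly bonded to N8, and N8 is bonded to C9. C9, a methylene carbon, closes the ring on C2. The two nitrogen atoms carry nothing beyond their ring bonds.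

All six bonds of this ring change in the step: two break and four change their order. C4-N6 and C9-N8 are the two that break, and they are the bonds that hold the nitrogen pair in the ring. The pair leaves as dinitrogen, and N8-N6 rises to a triple bond. What stays behind is an open chain of four carbons, running C9, C2, C7, C4. In that chain C2-C9 rises to a double bond, C4-C7 rises to a double bond, and C7-C2 drops to a single bond. C9 is now the methylene end of the diene, C2 is an inner carbon with the fluorine atom, and C4 is the other end, with one hydrogen and the phenyl group. The stereocentre at C4 is gone, as C4 is now a doubly bonded carbon.

The two breaking bonds differ in what stands at their carbon ends. C4 bears the phenyl group itself, and its ring neighbour C7 bears one hydrogen. C9 bears two hydrogens, and its ring neighbour C2 bears the fluorine atom. The phenyl group and the fluorine atom each stay on their carbon from one end of the path to the other.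

Energies are electronic, at B3LYP-D3(BJ)/def2-SVP in the gas phase, counted from the minimum at the reactant end of the path; how far a bond has come means the share made of its change in Wiberg bond order between the path's two ends. 6.2 kcal/mol is the barrier, -39.6 kcal/mol the reaction energy. At the saddle point C4-N6 measures 1.88 Å (bond order 0.56) and C9-N8 measures 1.72 Å (bond order 0.69). There the two breaking bonds have come 34% of their way on the mean; in its class, 274 steps computed alike, the median is 38% and eight of ten lie between 35% and 41%: this step lies at the lower edge of that span, within a point of its end. Cut in two at their median reaction energy, -31.5 kcal/mol, these steps stand so: the more downhill half has its saddle points at a median of 38%, the other half at 39%: within a point of each other: in this class the two halves do not part; this step is of the more downhill half. Beside two other classes computed alike, from the most downhill on, each with its median reaction energy and the median of how far the bonds have come at its saddle points: this step's class, 274 steps: -31.5 kcal/mol, 38%; a [2+2] cycloaddition of two ketenes to a 4-alkylidene beta-lactone (the diketene type), 251 steps: -30.8 kcal/mol, 33%; a cheletropic loss of carbon monoxide from a cyclic ketone to a diene, 333 steps: +28.4 kcal/mol, 58%. Eight of ten or more of the steps of this step's class keep within 3 points of its median; allow for as much on a next step of the class.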